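`CC(C)C/[N:1]=[C:9](\C)[N:4](C)[C:6](C)=O`

N1 carries an isobutyl group and is doubly bonded to C9 in the reactant. C9 bears a methyl group and links N1 to N4. N4 carries a methyl group and the acetyl group, whose carbonyl carbon is C6. The step as drawn is `CC(C)C/[N:1]=[C:9](\C)[N:4](C)[C:6](C)=O>>CC(C)C[N:1]([C:6](C)=O)/[C:9](C)=[N:4]/C`.

The step drawn here, read from left to right, is a 1,3-shift of an acyl group between the two nitrogens of an amidine.

Which bonds change? C6-N1 forms and C6-N4 breaks. N4-C9 rises to a double bond and C9-N1 drops to a single bond. The acetyl group ends up on N1, beside the isobutyl group, and N4 keeps its methyl group.

How high should the climb be? The forecaster pictured N1, C6, N4 and C9 bonded at once in a cyclic arrangement. It reasoned that the carbonyl would make C6 electrophilic and that the lone pair of N1 would attack there. The cost should lie in the tight ring, in the lost amide conjugation between N4 and C6, and in the disturbed amidine conjugation at C9. The forecaster judged that the help of the carbonyl would offset part of that cost.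

And where should the step lead? Reactant and product would be the same kind of acylated amidine, so the reaction energy should lie close to zero. The forecaster expected the product to lie slightly above the reactant. The acetyl group would then stand beside the isobutyl group and should pay a small price there, compared with its place beside the methyl group.

What does the calculation say about the height? Energies are given in electronic energy at ωB97M-V/def2-TZVP//B3LYP-D3(BJ)/def2-SVP in the gas phase, unless something else is named, and a barrier is counted from the reactant at its lowest located minimum. For this step the calculation finds a barrier of 31.8 kcal/mol in electronic energy above the reactant at its lowest located minimum at ωB97M-V/def2-TZVP//B3LYP-D3(BJ)/def2-SVP in the gas phase. The blind forecast of 28.0 kcal/mol for the barrier in electronic energy above the reactant at its lowest located minimum at ωB97M-V/def2-TZVP//B3LYP-D3(BJ)/def2-SVP in the gas phase came out 3.8 kcal/mol too low.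

From where is that count taken? A second starting point lies at the reactant end of the path. From there the calculation has a barrier of 29.5 kcal/mol in electronic energy above the minimum at the reactant end of the path at ωB97M-V/def2-TZVP//B3LYP-D3(BJ)/def2-SVP in the gas phase.

Does the choice of level move the number? On the geometries optimised at B3LYP-D3(BJ)/def2-SVP, the saddle point's and those of the minima on both sides, the barrier in electronic energy above the reactant at its lowest located minimum in the gas phase comes to 29.9 kcal/mol at B3LYP-D3(BJ)/def2-SVP, 30.6 kcal/mol at B3LYP-D3(BJ)/def2-TZVP, 33.5 kcal/mol at M06-2X/6-311+G(d,p) and 31.8 kcal/mol at ωB97M-V/def2-TZVP.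

Now each shift in turn. Set against B3LYP-D3(BJ)/def2-SVP, B3LYP-D3(BJ)/def2-TZVP//B3LYP-D3(BJ)/def2-SVP moves the barrier, counted from the reactant at its lowest located minimum, by 0.7 kcal/mol, which counts as about the same, both in electronic energy in the gas phase. Then the second shift. Set against B3LYP-D3(BJ)/def2-SVP, M06-2X/6-311+G(d,p)//B3LYP-D3(BJ)/def2-SVP raises the barrier, counted from the reactant at its lowest located minimum, by 3.6 kcal/mol, both in electronic energy in the gas phase.

Where does the step lead? The path ends with a -1.2 kcal/mol reaction energy in electronic energy between the minima at the two ends of the path at ωB97M-V/def2-TZVP//B3LYP-D3(BJ)/def2-SVP in the gas phase. The calculation also has a -1.2 kcal/mol reaction energy in electronic energy between the minima at the two ends of the path at B3LYP-D3(BJ)/def2-SVP in the gas phase. Beside these stands a 1.1 kcal/mol reaction energy in electronic energy between the separate, relaxed molecules of the two sides at ωB97M-V/def2-TZVP//B3LYP-D3(BJ)/def2-SVP in the gas phase. The blind forecast of 1.0 kcal/mol for the reaction energy in electronic energy between the separate, relaxed molecules of the two sides at ωB97M-V/def2-TZVP//B3LYP-D3(BJ)/def2-SVP in the gas phase came out 0.1 kcal/mol too low, which counts as a hit.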